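You asked: which bonds change in each of the two computed steps that begin with this dipolar molecule and dihydrogen, and how high do the saddle points stand?

Let us take the drawing before any number. The first structure is `C/N=[NH+]\[C-](C)O`, and with labels it reads `C/[N:9]=[NH+:3]\[C-:2](C)[OH:5]`. C2 is drawn with a negative formal charge. It carries a methyl group and the hydroxyl oxygen O5, and it is bonded to N3. N3 is drawn with a positive formal charge and one hydrogen, and it has a double bond to N9, which carries a methyl group of its own. Beside this molecule stands dihydrogen, `[H][H]`, whose two atoms are named Ha and Hb. The atoms C2, N3 and N9 stand in a row, and the two outer ones are the atoms that the opening step touches. In step 1 C2-Ha and N9-Hb form and Ha-Hb breaks.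

What molecule does that give? It gives `CNNC(C)O`, or with labels `C[NH:9][NH:3][CH:2](C)[OH:5]`. Set it beside the reactant side. C2 now has four single bonds: to its methyl group, to O5, to N3 and to Ha. N9 has Hb, its methyl group and N3 as neighbours. Both formal charges are gone, and the bond between the two nitrogens is drawn single. Two molecules have become one, and the drawing holds no ring.

How high is the saddle point between these two pictures? At B3LYP-D3/TZVP in the gas phase, all energies are electronic energies, without zero-point or thermal corrections; a barrier counts from the side before its step, each molecule optimised on its own. Energies: the RGD1 data set's own, at B3LYP-D3/TZVP; bond orders and charges: ours, at B3LYP-D3(BJ)/def2-SVP on its geometries; the set tied each saddle point to its reaction by a trained classifier and reports no path followed from any of them at a DFT level. The data set lists step 2 in the opposite direction: there the side told here as the reactant is listed as the product, and the barrier told here is counted from the data set's own energies of the saddle point and of that side. The calculation finds a barrier of 18.8 kcal/mol for step 1, and with it a reaction energy of -50.2 kcal/mol for step 1.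

How far has each changing bond come in that one picture? The optimised structure has 1.86 Å for C2-Ha and 1.51 Å for N9-Hb and 0.92 Å for Ha-Hb at the saddle point of step 1. A word on terms: the charges are IAO charges and the bond orders are of Wiberg's kind, in the IAO basis, at B3LYP-D3(BJ)/def2-SVP on the data set's geometries. By that measure the two new bonds show a bond order of 0.26 for C2-Ha at the saddle point of step 1 and a bond order of 0.35 for N9-Hb, while the bond of dihydrogen keeps a bond order of 0.61 for Ha-Hb. One bond that the drawings leave in place has a number too, namely a bond order of 1.31 for C2-N3.

Now we come to the joint between the two steps, and that calls for a word on what the labels are worth.

Our convention, and no finding, settles which of several like atoms carries a label into the next step; apart from that an atom keeps its label through the whole chain.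

The reactant of the second step is `C[NH:9][NH:3][CH:2](C)[OH:5]`. In it the four atoms of interest stand in a row that reads N9, N3, C2, O5: the nitrogen with the methyl group, the middle nitrogen, the carbon, the hydroxyl oxygen. In step 2 C2-N9 and N3-O5 form and N3-N9 and C2-O5 break. At the transition state the four reacting atoms form a ring of four atoms. Between the two pictures of this step, the two inner atoms of the row exchange their outer neighbours.

The product is `CNC(C)NO`, with labels `C[NH:9][CH:2](C)[NH:3][OH:5]`. Here N9, with its methyl group and Hb, is bonded to C2. O5, with its hydrogen, is bonded to N3. C2 and N3 are bonded to each other on both sides of this step. The row now reads O5, N3, C2, N9, and again the drawing holds no ring.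

What do the four changing bonds look like at this saddle point? Its geometry shows 1.66 Å for N3-N9 and 2.19 Å for C2-O5 and 1.67 Å for C2-N9 and 2.24 Å for N3-O5 at the saddle point of step 2. For the two breaking bonds the analysis has a bond order of 0.71 for N3-N9 and a bond order of 0.20 for C2-O5. For the two forming bonds it has a bond order of 0.64 for C2-N9 and a bond order of 0.21 for N3-O5.

And how high does this saddle point stand? The computed answer is a barrier of 83.4 kcal/mol for step 2. Between the two sides there is a reaction energy of 14.2 kcal/mol for step 2, and in the other direction there is a reverse barrier of 69.2 kcal/mol for step 2.

With the last side reached, the labels allow one statement on the two ends.

From the first structure to the last, by the labels: C2-Ha, N9-Hb, C2-N9 and N3-O5 are there at the end and were not at the start; Ha-Hb, N3-N9 and C2-O5 were there at the start and are not at the end.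

What remains is to lay the energies of the two steps end to end.

Each step is an entry of its own in the data set; we have joined them: one entry's product is the next entry's reactant, and its energies in the two entries agree within 0.05 kcal/mol. Whether a molecule would take this road, the numbers do not say.

Which other steps begin at the middle molecule, and how high do their saddle points stand? That is an open question, and I leave it as one.

The first group of numbers concerns the middle molecule and the two saddle points beside it. The way on from the product of step 1, 83.4 kcal/mol to get over step 2's saddle point, is higher than the way back, 69.1 kcal/mol to get over step 1's. On the heights: step 2's barrier, 83.4 kcal/mol, is counted from the product of step 1, which lies 50.2 kcal/mol below the starting molecules: so the saddle point of step 2 lies 33.2 kcal/mol above the starting molecules.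

The second group concerns this road as a whole. This chain ends 36.0 kcal/mol below the starting molecules. As for the top: no point of this chain lies higher than the saddle point of step 2, 33.2 kcal/mol above the starting molecules. And with the two steps set side by side: the largest barrier, 83.4 kcal/mol, is step 2's, and no rise to a later saddle point is larger: judged by electronic energy, step 2 is the slowest step of this chain.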